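`C[Si](C)(C)C[C:8]([N:1](C)[SiH3:4])=[O:9]`

Two groups sit on N1 besides the carbonyl carbon C8: a methyl group and a silyl group, Si4, whose other three bonds go to hydrogen. C8 holds the carbonyl oxygen O9 and a methylene carbon that carries a trimethylsilyl group. The molecule on the left is an amide, and the step as drawn is `C[Si](C)(C)C[C:8]([N:1](C)[SiH3:4])=[O:9]>>C[Si](C)(C)C/[C:8](=[N:1]\C)[O:9][SiH3:4]`. As drawn, from left to right, this step is a 1,3-shift of a silyl group from nitrogen to oxygen.

The molecule on the right is a silyl imidate, `C/[N:1]=[C:8](\C[Si](C)(C)C)[O:9][SiH3:4]`, an isomer of the amide. Its nitrogen N1 has two partners, the methyl group and C8, and its oxygen O9 also has two, C8 and Si4. Si4-O9 forms, a new bond between silicon and oxygen. Si4-N1 breaks, and Si4 passes from N1 to O9 with its three hydrogens. N1-C8, a single bond on the left, rises to a double bond on the right. C8-O9, a double bond on the left, drops to a single bond. N1, C8 and O9 make a chain of three atoms, with Si4 on one end of it in the amide and on the other end in the imidate. Neither molecule carries a formal charge.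

All energies are electronic energies in the gas phase; one set of geometries, optimised at B3LYP-D3(BJ)/def2-SVP, serves both levels; reaction energies are differences between the reactant and the product, each at its lowest located minimum. At B3LYP/def2-SVP this step's reaction energy is 4.7 kcal/mol; at B3LYP-D3(BJ)/def2-SVP it is 5.7 kcal/mol; the shift is +1.0 kcal/mol. Among the 198 steps counted for this class, the same change of level shifts the reaction energy by +1.9 kcal/mol in the median, by +1.0 kcal/mol to +3.6 kcal/mol in eight of ten; this step is among those counted and lies at the lower end of that span. On a further step of the class, the estimate of the reaction energy at B3LYP-D3(BJ)/def2-SVP is the value at B3LYP/def2-SVP plus 1.9 kcal/mol, allowing 1.7 kcal/mol, as far as that span reaches from the median; it is the shift's spread that the margin measures: how near either level comes to the true value is another matter. Worked on this step, 4.7 kcal/mol plus 1.9 kcal/mol makes 6.6 kcal/mol, where B3LYP-D3(BJ)/def2-SVP gives 5.7 kcal/mol; 0.9 kcal/mol apart, inside the margin.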